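`CCC[C@H:1]1[CH2:6][C:4](=O)[O:3]1>>CCC[CH:1]=[O:3].O=[C:4]=[CH2:6]`

`O=[C:4]1[CH2:6][C@@H:1](c2cccc(C(F)(F)F)c2)[O:3]1>>O=[C:4]=[CH2:6].FC(F)(F)c1cccc([CH:1]=[O:3])c1`

Taken from left to right as drawn, the one reaction is a [2+2] cycloreversion of a beta-lactone to a ketene and a carbonyl compound and so is the other.

In the propyl member and the 3-(trifluoromethyl)phenyl member alike, the left-hand side is one molecule, a beta-lactone with a four-membered ring, and the right-hand side is two molecules, ketene and an aldehyde. Around the ring, C1 is bonded to C6 and to O3, and C4, the carbon that carries the carbonyl oxygen, links C6 to O3.

Two ring bonds are gone on the right-hand side: C6-C1 breaks and O3-C4 breaks. No pair of atoms unbonded on the left-hand side is bonded on the right-hand side. The right-hand side has two double bonds that the left-hand side has not: C1-O3 rises to a double bond, in the aldehyde, and C6-C4 rises to a double bond, in ketene.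

The one group that is changed stands on C1, an atom whose bonds change, on each side of the reaction. In the propyl member it is a propyl chain, and in the 3-(trifluoromethyl)phenyl member it is a benzene ring bearing a trifluoromethyl group. On the left-hand side, C1 holds this group next to C6 and O3 in the four-membered ring. On the right-hand side, C1 holds it as the aldehyde carbon, bonded to O3, in a separate molecule from C4 and C6. The trifluoromethyl group stands further off, meta to the ring carbon attached to C1.

Right-hand side less left-hand side, taken between the separate, relaxed molecules of the two sides: that is either member's reaction energy; two reaction energies within 1.0 kcal/mol of each other are too close to call; otherwise the more negative one is named as the lower; the four numbers rest on the structures optimised at B3LYP-D3(BJ)/def2-SVP, on which the harmonic frequencies are computed at the same level; neither the level nor the medium changes: each number is a reaction energy at B3LYP-D3(BJ)/def2-SVP in the gas phase; the conditions behind a free energy are an ideal gas at 1 atm for each molecule, and 298.15 K; where one molecule becomes two, vibration is traded for the free motion of a further molecule, and the entropy so gained puts the reaction energy in free energy below the electronic one.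

For the reaction energy in electronic energy the calculation returns 30.9 kcal/mol for the propyl member and 26.9 kcal/mol for the 3-(trifluoromethyl)phenyl member; the difference comes to 4.0 kcal/mol, and the lower value belongs to the 3-(trifluoromethyl)phenyl member.

The propyl member's reaction energy in free energy amounts to 13.0 kcal/mol, the 3-(trifluoromethyl)phenyl member's to 9.8 kcal/mol; the difference comes to 3.2 kcal/mol, and the lower value belongs to the 3-(trifluoromethyl)phenyl member.

On paper, the 3-(trifluoromethyl)phenyl member's reaction forwards and the propyl member's backwards add up to an exchange, whose energy is the 3-(trifluoromethyl)phenyl member's reaction energy less the propyl member's.

From electronic energy to free energy, -17.9 kcal/mol is the shift of the propyl member's reaction energy and -17.1 kcal/mol that of the 3-(trifluoromethyl)phenyl member's; the difference between the two changes by 0.8 kcal/mol, from -4.0 kcal/mol to -3.2 kcal/mol.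

The count for this class covers 170 pairs built from 138 reactions: by size, reaction energies shift by 17.6 kcal/mol in the median and differences change by 0.6 kcal/mol; eight in ten differences change by no more than 1.1 kcal/mol; a lower member can be named in electronic energy in 136 pairs: in free energy the same member is lower in 124, the other in none, and the call is too close in 12; that count includes this pair.

If a further pair from the class is to be judged, take the difference as it stands in electronic energy and use that value in free energy: eight pairs out of ten stay within 1.1 kcal/mol; in 124 of the 136 ranked pairs the lower member stays the same; one reaction energy alone shifts by 17.6 kcal/mol in the median, at least double the 0.6 kcal/mol of a difference; whether the harmonic treatment is right in itself, these counts do not say.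

In this pair the difference changes by 0.8 kcal/mol, within the rule's 1.1 kcal/mol; in electronic energy as in free energy, the lower reaction energy belongs to the 3-(trifluoromethyl)phenyl member.

How often such an estimate holds was counted on some computed cases of the class; for further cases it may hold less often.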